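`CC(C)/[CH:4]=[N+:9](/C)[CH2-:2].FC(F)[C:5]#[CH:7]`

Start with what sits on the reacting atoms. C4 carries an isopropyl group and one hydrogen, C2 is a bare methylene end, and N9, which stands between them, carries a methyl group. As drawn, N9 bears the formal positive charge and C2 the formal negative charge. C5 carries a difluoromethyl group, C7 carries one hydrogen, and a triple bond joins these two carbons. Drawn in full, with the reacting atoms labelled, the step is `CC(C)/[CH:4]=[N+:9](/C)[CH2-:2].FC(F)[C:5]#[CH:7]>>CC(C)[C@H:4]1[N:9](C)[CH2:2][C:5](C(F)F)=[CH:7]1`.

The step drawn here, read from left to right, is a 1,3-dipolar cycloaddition of an azomethine ylide to an alkyne.

Partner A is `[CH2-:2]/[N+:9](C)=[CH:4]\C(C)C`, which bears C2, C4 and N9, and partner B is `[CH:7]#[C:5]C(F)F`, which bears C5 and C7.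

What has to change? Two bonds form, C4-C7 and C2-C5. C4-N9 drops to a single bond. The product holds a ring of five atoms, and C5 and C7 are joined there by a double bond.

Before any number, what may be expected from these groups alone? The forecaster reasoned that partner A should be a strongly nucleophilic dipole, with no electron-withdrawing group on it. The forecaster thought that the difluoromethyl group should make the triple bond a better acceptor. It reasoned that these two partners should meet over a low barrier. The forecaster argued that the methylene end C2 should be the more nucleophilic terminus. It reasoned that the isopropyl group on C4 should slow the approach of that end. It expected C2-C5 to be further along than C4-C7 at the transition state. It also expected C2-C5 to be the shorter of the two, with a moderate gap to C4-C7.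

How long are the two new bonds at the saddle point? The optimised structure has lengths of 2.58 Å for C4-C7 and 2.60 Å for C2-C5 at the transition state. The forecast of 2.35 Å for C4-C7 is 0.23 Å shorter than the calculated value. The forecast of 2.20 Å for C2-C5 is 0.40 Å shorter than the calculated value.

The charges are IAO charges and the bond orders are of Wiberg's kind, in the IAO basis, at B3LYP-D3(BJ)/def2-SVP. Has one new bond gone further than the other? The calculation assigns a C4-C7 bond order of 0.17 at the transition state and a C2-C5 bond order of 0.16. C4-C7 has made 14% of its change in bond order, and C2-C5 has made 13% of its change in bond order. The blind forecast that C2-C5 would be further along than C4-C7 at the transition state does not hold: C4-C7 and C2-C5 are about equally far along at the transition state. What of the bonds that must give way? The same structure has a C4-N9 bond order of 1.36 at the transition state, a C2-N9 bond order of 1.34 and a C7-C5 bond order of 2.67. And where on the path does this point lie? The saddle point is early.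

Do both new bonds take part in the motion across the saddle? The structure has a single imaginary frequency of 188i cm-1. Of the stretching of the two forming bonds in the imaginary mode, C4-C7 makes up 45%, and of the stretching of the two forming bonds in the imaginary mode, C2-C5 makes up 55%.

Which pairing of frontier orbitals lies closer? The gap from the HOMO of partner B to the LUMO of partner A at B3LYP-D3(BJ)/def2-SVP, 8.5 eV, is larger than the gap from the HOMO of partner A to the LUMO of partner B at B3LYP-D3(BJ)/def2-SVP, 4.0 eV.

Now the energies, and first the convention: the setting, unless another is named: electronic energy, ωB97M-V/def2-TZVP//B3LYP-D3(BJ)/def2-SVP, the gas phase, with a barrier measured from the separated molecules. What does it cost to bend each partner into shape? The electronic distortion energy of partner A at B3LYP-D3(BJ)/def2-SVP in the gas phase, 3.7 kcal/mol, and that of partner B, 4.5 kcal/mol, are about the same. Against that cost stands an electronic interaction energy of -15.8 kcal/mol between the two distorted partners at the transition state at B3LYP-D3(BJ)/def2-SVP in the gas phase.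

How high, then, is the barrier? The calculation arrives at a barrier that comes to -4.8 kcal/mol above the separated molecules, in electronic energy at ωB97M-V/def2-TZVP//B3LYP-D3(BJ)/def2-SVP in the gas phase. Beside it stands a barrier that comes to 1.8 kcal/mol above the complex of the two partners, in electronic energy at ωB97M-V/def2-TZVP//B3LYP-D3(BJ)/def2-SVP in the gas phase.

The separated molecules first bind to a complex that lies 6.6 kcal/mol below them; the saddle point lies above that complex and below the separated molecules: hence the minus sign.

The blind forecast of 9.0 kcal/mol for the barrier in electronic energy above the separated molecules at ωB97M-V/def2-TZVP//B3LYP-D3(BJ)/def2-SVP in the gas phase lies 13.8 kcal/mol over the calculated value.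

Where does the step end? Its balance is a reaction energy that comes to -93.6 kcal/mol between the separate, relaxed molecules of the two sides, in electronic energy at ωB97M-V/def2-TZVP//B3LYP-D3(BJ)/def2-SVP in the gas phase.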